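We change one group and touch nothing else. On the board stands `CC[C:2]#[CH:6].C[S:7][OH:4]>>CC/[CH:2]=[CH:6]/[S@@:7](C)=[O:4]`, with an ethyl group on C2 of the alkyne `[CH:6]#[C:2]CC`. In the second member a 1,3-dioxolan-2-yl group takes that place, on C2 of `[CH:6]#[C:2]C1OCCO1`, and the partner `C[S:7][OH:4]` stays as it is. Let us read the drawing slowly. Two bonds form and one breaks: H4 passes from O4 to C2, C2-H4 forms, O4-H4 breaks, and S7 joins the terminal carbon C6, where C6-S7 forms. The varied group sits directly on a reacting atom, the carbon that receives H4.

What does this one change do to the barrier? How does C2-H4, the bond on the changed carbon, stand at each transition state? What about O4-H4, which holds the same hydrogen from the other side, and C6-S7, one carbon along from the changed position? And where does each path end?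

We agree on one convention: unless the sentence names something else, read every energy as electronic energy at ωB97M-V/def2-TZVP on geometries from B3LYP-D3(BJ)/def2-SVP in the gas phase and every barrier as measured from the complex of the two partners. We take the barrier question now. In the calculation, going from the ethyl member to the 1,3-dioxolan-2-yl member lowers the barrier in electronic energy above the complex of the two partners at ωB97M-V/def2-TZVP//B3LYP-D3(BJ)/def2-SVP in the gas phase by 2.2 kcal/mol, from 22.7 kcal/mol to 20.5 kcal/mol.

Now we go to the two transition states and take the bonds one at a time, beginning where the group stands. One more convention for the board: bond orders are Wiberg bond orders in the IAO basis, at B3LYP-D3(BJ)/def2-SVP. We begin on C2 with C2-H4, and we set it against O4-H4, the bond that holds H4 on the other side. O4-H4 and C2-H4 are about equally far along at the transition state of the ethyl member, and at the transition state of the 1,3-dioxolan-2-yl member, C2-H4 and O4-H4 are about equally far along. How do the two members compare across the distances and the new bonds? The two members are about the same in the C2-H4 distance, the C6-S7 distance, the O4-H4 distance, the share of its change in bond order that C2-H4 has made and the share of its change in bond order that C6-S7 has made, all at the transition state.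

We look at C6-S7 once more, on the carbon next to C2, and ask how it stands against O4-H4 in the 1,3-dioxolan-2-yl member. At the transition state of the 1,3-dioxolan-2-yl member, C6-S7 is further along than O4-H4. Now O4-H4 on its own, across both members: how far has it come? The share of its change in bond order that O4-H4 has made at the transition state of the ethyl member, 38%, is larger than that at the transition state of the 1,3-dioxolan-2-yl member, 32%.

Each path ends at the drawn product, with S7 on C6 and the former H4 on C2. For these two ends, the reaction energy in electronic energy between the minima at the two ends of the path at ωB97M-V/def2-TZVP//B3LYP-D3(BJ)/def2-SVP in the gas phase for the 1,3-dioxolan-2-yl member, -25.5 kcal/mol, is lower than that for the ethyl member, -23.9 kcal/mol.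

Two barriers remain for the board. The ethyl member shows a barrier of 19.9 kcal/mol in electronic energy above the complex of the two partners at B3LYP-D3(BJ)/def2-SVP in the gas phase for the ethyl member. The 1,3-dioxolan-2-yl member comes to a barrier of 19.6 kcal/mol in electronic energy above the complex of the two partners at B3LYP-D3(BJ)/def2-SVP in the gas phase for the 1,3-dioxolan-2-yl member.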